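Question: what happens in `CC[C:8]#[N+:5][N-:1]C.C=[C:7]=[CH2:2]>>C=[C:7]1[C:8](CC)=[N:5][N:1](C)[CH2:2]1`, read from left to right, how high is its barrier, and what margin belongs to an estimate for a further reaction of its class?

The step drawn here, read from left to right, is a 1,3-dipolar cycloaddition of a nitrile imine to an alkene.

In the nitrile imine `CC[C:8]#[N+:5][N-:1]C`, an ethyl group sits on C8 and a methyl group sits on N1, while N5, the middle atom of the chain C8, N5, N1, carries no group at all. C8 is joined to N5 by a triple bond, N5 carries the formal positive charge, and N1 carries the formal negative charge. In the allene `C=[C:7]=[CH2:2]`, C7 is the central carbon: it bears no hydrogen and has a double bond to each neighbour. One neighbour is C2, a methylene end, and the other is an unlabelled methylene end that sits next to C7 and takes no part in the new bonds.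

Two bonds form. C8-C7 joins the carbon end of the nitrile imine to the central carbon of the allene, and N1-C2 joins the nitrogen end of the nitrile imine to a methylene end of the allene. C8-N5 drops to a double bond, and C7-C2 drops to a single bond. The double bond from C7 to the unlabelled methylene stands in the product as drawn in the allene. At the saddle point the reacting atoms form a ring of five atoms.

The product `C=[C:7]1[CH2:2][N:1](C)[N:5]=[C:8]1CC` holds a new five-membered ring of C7, C8, N5, N1 and C2. In it C8 bears the ethyl group, N1 bears the methyl group, C7 bears the exocyclic methylene, C2 is a ring methylene, and both formal charges are gone.

In this class two molecules meet at the saddle point; level, geometries and harmonic frequencies: B3LYP-D3(BJ)/def2-SVP; ideal gases, 298.15 K, 1 atm each; barriers count from the separated molecules.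

A Gibbs free energy of activation adds to the electronic barrier the changes in zero-point energy, thermal enthalpy and, times minus the temperature, entropy.

This reaction's barrier: 4.6 kcal/mol in electronic energy, 17.3 kcal/mol in free energy; the correction is +12.7 kcal/mol.

Two molecules become one unit at the saddle point, so free motion turns into vibration: the entropy term alone comes to +12.0 kcal/mol.

Four in five of 176 counted reactions of the class show a correction from +12.5 kcal/mol to +14.3 kcal/mol, median +13.2 kcal/mol; here it lies inside that range.

What to try on a further reaction of the class: add 13.2 kcal/mol, allow a margin of 1.1 kcal/mol; at least four cases in five stayed inside that.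

4.6 kcal/mol plus 13.2 kcal/mol makes 17.8 kcal/mol; computed: 17.3 kcal/mol; the gap, 0.5 kcal/mol, lies inside the margin.

How often such an estimate holds was counted on some computed cases of the class; for further cases it may hold less often.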